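`[N-:7]=[N+:9]=[O:8].COC(=O)[C:6](NC(C)=O)=[CH2:3]`

The bonds to be made are O8-C3 and N7-C6, in the reaction `[N-:7]=[N+:9]=[O:8].COC(=O)[C:6](NC(C)=O)=[CH2:3]>>COC(=O)[C@:6]1(NC(C)=O)[N:7]=[N:9][O:8][CH2:3]1`. The step drawn here, read from left to right, is a 1,3-dipolar cycloaddition of nitrous oxide to an alkene. Nitrous oxide, `[N-:7]=[N+:9]=[O:8]`, is drawn as a chain of three atoms with N9 in the middle, N7 at one end and O8 at the other. N7 carries a formal negative charge, N9 a formal positive charge, and O8 is drawn neutral; N9 is joined by a double bond to each end atom. The alkene `[CH2:3]=[C:6](NC(C)=O)C(=O)OC` has its double bond between C3 and C6. C3 is a terminal methylene carbon, bearing two hydrogens and nothing else beyond C6. C6 bears no hydrogen; it carries a methyl ester group through the carbonyl carbon and an acetamide group through the nitrogen, and that nitrogen keeps one hydrogen. The drawn pairing joins the ends of the two molecules: O8 goes to the methylene carbon C3, and N7 goes to C6, the carbon with both groups. In the same step, O8-N9 drops to a single bond and C3-C6 drops to a single bond. At the saddle point the reacting atoms form a ring of five atoms. The product `COC(=O)[C@@:6]1(NC(C)=O)[CH2:3][O:8][N:9]=[N:7]1` holds a new five-membered ring of two carbons, two nitrogens and one oxygen, and both formal charges are gone. C6 now bears four different groups, namely the ester, the acetamide, N7 and C3, and it is drawn with one defined configuration. C3 is a ring methylene carbon bonded to O8. Both barriers are electronic energies in the gas phase, counted from the separated molecules, on geometries from B3LYP-D3(BJ)/def2-SVP. This step's barrier reads 26.3 kcal/mol at B3LYP-D3(BJ)/def2-SVP and 29.3 kcal/mol at B3LYP-D3(BJ)/def2-TZVP, a move by +3.0 kcal/mol. Eight of ten of the 75 steps of its class computed alike show a move between +3.0 kcal/mol and +4.0 kcal/mol, with a median of +3.5 kcal/mol: this step lies at the lower edge of that span. A next step of this class computed alike: its barrier at B3LYP-D3(BJ)/def2-SVP plus the class's median, give or take 0.5 kcal/mol, is what to expect at B3LYP-D3(BJ)/def2-TZVP: it held in eight of ten or more of these steps. For this step too the sum came within the allowance: 29.8 kcal/mol, 0.5 kcal/mol from its barrier at B3LYP-D3(BJ)/def2-TZVP; taken as it is, the barrier at B3LYP-D3(BJ)/def2-SVP misses that at B3LYP-D3(BJ)/def2-TZVP by 3.0 kcal/mol; this step is one of the 75 steps counted.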